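`FC(F)(F)c1ccc([CH2:8]/[CH:5]=[CH:3]\[CH:1]=[CH:9]/[CH:2]=[CH2:10])cc1`

Start with the bonds that have to be made and broken, H8-C10 and H8-C8, and read them off this reaction: `FC(F)(F)c1ccc([CH2:8]/[CH:5]=[CH:3]\[CH:1]=[CH:9]/[CH:2]=[CH2:10])cc1>>FC(F)(F)c1ccc(/[CH:8]=[CH:5]/[CH:3]=[CH:1]\[CH:9]=[CH:2]/[CH3:10])cc1`. The step drawn here, read from left to right, is a [1,7]-sigmatropic hydrogen shift.

What is the reactant? You have an open chain of seven carbons, running C8, C5, C3, C1, C9, C2, C10, with double bonds joining C5 to C3, C1 to C9 and C2 to C10. C8 is the one saturated carbon of the chain. It bears two hydrogens, H8 among them, along with its bond to C5 and an aryl ring, and that ring carries a trifluoromethyl group para to C8. What stands at the far end? C10 is a methylene end, with two hydrogens and its double bond to C2.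

Which bonds are made and lost outright? H8-C10 forms and H8-C8 breaks. Does the chain stay open? Yes: no carbon-carbon bond forms or breaks anywhere in this step, and no ring opens or closes.

What happens along the chain, then? C8-C5 rises to a double bond, C3-C1 rises to a double bond, and C9-C2 rises to a double bond. Meanwhile C5-C3 drops to a single bond, C1-C9 drops to a single bond, and C2-C10 drops to a single bond.

And what is new in the product? C10 is now a methyl end with three hydrogens, the former H8 among them, while C8 bears one hydrogen, the aryl ring and its new double bond to C5.

Both barriers are electronic energies in the gas phase, counted from the reactant at its lowest located minimum, on geometries from B3LYP-D3(BJ)/def2-SVP. From B3LYP-D3(BJ)/def2-SVP to B3LYP-D3(BJ)/def2-TZVP this step's barrier goes from 18.1 kcal/mol to 20.2 kcal/mol: by +2.1 kcal/mol. For that change the class's median is +2.1 kcal/mol over 151 steps computed alike; eight of ten lie between +1.8 kcal/mol and +2.7 kcal/mol; this step lies inside that span. A next step of this class computed alike: its barrier at B3LYP-D3(BJ)/def2-SVP plus the class's median, give or take 0.6 kcal/mol, is what to expect at B3LYP-D3(BJ)/def2-TZVP: it held in eight of ten or more of these steps. Held against this step: the sum, 20.2 kcal/mol, lies 0.0 kcal/mol from the barrier at B3LYP-D3(BJ)/def2-TZVP, 20.2 kcal/mol: inside the allowance.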